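The bonds that have to be made, and those that change in order, are named by the atom labels of `C[C:2]#[N+:1][S-:9].CC(C)(C)[C:7]#[CH:3]>>CC(C)(C)[c:7]1[c:2](C)[n:1][s:9][cH:3]1`. As drawn, from left to right, this step is a 1,3-dipolar cycloaddition of a nitrile sulfide to an alkyne. The nitrile sulfide `C[C:2]#[N+:1][S-:9]` is a chain of three reacting atoms. C2 bears a methyl group and is triply bonded to N1; N1 carries the formal positive charge; S9 is bonded to N1 alone and carries the formal negative charge. The alkyne `CC(C)(C)[C:7]#[CH:3]` has its triple bond between C7 and C3. C7 bears a tert-butyl group, in which one quaternary carbon holds three methyl groups, and C3 is the terminal alkyne carbon, with one hydrogen. The two ends of the nitrile sulfide chain are different atoms, and the two alkyne carbons bear different substituents, so two pairings of the ends can be drawn. The pairing drawn here joins C2 to C7, the carbon with the tert-butyl group, and S9 to C3, the carbon with the hydrogen. Two bonds form: C2-C7 and S9-C3. No bond breaks. C2-N1 and C7-C3, each drawn as a triple bond on the left, remain as bonds on the right and lose bond order. No bond of the methyl group or the tert-butyl group stands among those that change, and no atom leaves. New in the product `CC(C)(C)[c:7]1[c:2](C)[n:1][s:9][cH:3]1` is a five-membered ring of C7, C2, N1, S9 and C3, which carries the methyl group on C2, the tert-butyl group on C7 and the hydrogen on C3, and which has no formal charges. In this class two molecules meet at the saddle point; level, geometries and harmonic frequencies: B3LYP-D3(BJ)/def2-SVP, gas phase; both barriers count from the separated molecules. Zero-point energy is what a molecule's vibrations keep at absolute zero; a barrier takes in its change from starting point to saddle point. A correction of +0.9 kcal/mol leads from 12.2 kcal/mol in electronic energy to 13.1 kcal/mol with zero-point energy. Over 337 counted reactions of the class: a median of +0.5 kcal/mol, +0.3 kcal/mol to +0.8 kcal/mol for four in five. Among these reactions a correction of +0.5 kcal/mol brought the electronic barrier to the one with zero-point energy, within a margin of 0.3 kcal/mol, in at least four cases in five. This reaction's own sum, 12.7 kcal/mol, misses the computed 13.1 kcal/mol by 0.4 kcal/mol: outside the margin.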